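In `O[CH:6]=[CH2:5].C=[CH:3][NH:4]C>>C=[CH:3][CH2:5][C@H:6](O)[NH:4]C`, C3-C5 and N4-C6 must form and N4-C3 must break, while C6-C5 drops to a single bond. Sorted by what happens to the bonds, this step stands with steps that start from two molecules, from a public data set, recomputed at one level, in which likewise a carbon-carbon bond forms, a carbon-nitrogen bond forms, a carbon-nitrogen bond breaks and a carbon-carbon double bond becomes a single bond. In the steps of one class the same bonds change and the same ones share an atom; the members have at most 10 non-hydrogen atoms.

One molecule, `[CH2:5]=[CH:6]O`, is vinyl alcohol. Its double bond joins C5, a methylene end with two hydrogens, to C6, which carries the hydroxyl group and one hydrogen. The other molecule, `C=[CH:3][NH:4]C`, is a vinyl amine. Its nitrogen, N4, carries one hydrogen and a methyl group and is joined to C3, the inner carbon of the vinyl group. C3 also carries one hydrogen and the double bond to the outer methylene carbon. At the saddle point the reacting atoms C3, C5, C6 and N4 form a ring of four atoms. The product, `C=[CH:3][CH2:5][C@H:6](O)[NH:4]C`, is an open chain with C3-C5 and N4-C6 as its new bonds. C3 now bears C5 in the place of N4, and C5 is a methylene link between C3 and C6. C6 now bears the hydroxyl group, one hydrogen, C5 and N4, four different groups, and it is drawn as a stereocentre with one set configuration. N4 now bears C6, its hydrogen and its methyl group.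

In this class two molecules meet at the saddle point; its barriers here are measured from the separated molecules, at B3LYP-D3(BJ)/def2-SVP, on that level's own geometries and harmonic frequencies, each gas ideal at 1 atm, 298.15 K. A free energy of activation holds more than the electronic barrier: the changes in zero-point energy and thermal enthalpy, and the entropy change times minus the temperature. This step's barrier goes from 58.2 kcal/mol in electronic energy to 72.2 kcal/mol in free energy: by +14.0 kcal/mol. By itself the entropy term is +13.9 kcal/mol: two molecules that moved freely are one unit at the saddle point, and that motion is now vibration. +14.1 kcal/mol is the median correction over 210 of the class's steps, and +12.6 kcal/mol to +15.5 kcal/mol holds four in five of them; the step told here lies inside that range. Adding 14.1 kcal/mol to the electronic barrier of each of these steps gave the one in free energy to within 1.5 kcal/mol in at least four cases in five: the margin to keep. Here: 58.2 kcal/mol plus 14.1 kcal/mol makes 72.3 kcal/mol, against 72.2 kcal/mol computed: 0.1 kcal/mol apart, inside the margin.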